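`CC(C)[C:1]#[CH:4].C1CO[BH:5]O1`

C1 of the alkyne `CC(C)[C:1]#[CH:4]` carries an isopropyl group; C4, at the other end of the triple bond, carries a hydrogen and nothing else. The partner `B1OCCO1` holds a five-membered ring. In `C1CO[BH:5]O1`, B5 sits between the two ring oxygens and bears H5, its one hydrogen.

Put side by side, the two molecules and their product make up this step: `CC(C)[C:1]#[CH:4].C1CO[BH:5]O1>>CC(C)/[CH:1]=[CH:4]/[B:5]1OCCO1`. Reading the two sides against each other, C4-B5 forms and C1-H5 forms, while B5-H5 breaks. Boron ends up on the carbon at the far end from the isopropyl group, and H5 ends up on the carbon that bears that group.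

The step drawn here, read from left to right, is a hydroboration of an alkyne by a free monomeric borane, boron and hydrogen adding to one side over four centres.

Three questions open from here. How high is the saddle point on the way across? How does that height vary when other levels are applied to the same structures? And where does the step end in energy?

One convention comes first. The setting, unless another is named: electronic energy, ωB97M-V/def2-TZVP//B3LYP-D3(BJ)/def2-SVP, the gas phase, with a barrier measured from the separated molecules.

For the height of the saddle point, the calculation finds a 31.8 kcal/mol barrier above the separated molecules, in electronic energy at ωB97M-V/def2-TZVP//B3LYP-D3(BJ)/def2-SVP in the gas phase.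

With that figure in place, the second question comes up: what do the other levels make of identical structures? Keeping the structures of the saddle point and of the minima on both sides as B3LYP-D3(BJ)/def2-SVP gave them, the barrier in electronic energy above the separated molecules in the gas phase is 30.0 kcal/mol at B3LYP-D3(BJ)/def2-SVP, 31.8 kcal/mol at B3LYP-D3(BJ)/6-31G(d), 23.4 kcal/mol at PBE0-D3(BJ)/def2-SVP, 28.3 kcal/mol at ωB97X-D/def2-SVP and 31.8 kcal/mol at ωB97M-V/def2-TZVP.

Three of these levels can also be set against the level that supplied the geometry. Going from B3LYP-D3(BJ)/def2-SVP to B3LYP-D3(BJ)/6-31G(d)//B3LYP-D3(BJ)/def2-SVP, in electronic energy in the gas phase, raises the barrier, counted from the separated molecules, by 1.8 kcal/mol. Next, going from B3LYP-D3(BJ)/def2-SVP to PBE0-D3(BJ)/def2-SVP//B3LYP-D3(BJ)/def2-SVP, in electronic energy in the gas phase, lowers the barrier, counted from the separated molecules, by 6.6 kcal/mol. Last, going from B3LYP-D3(BJ)/def2-SVP to ωB97X-D/def2-SVP//B3LYP-D3(BJ)/def2-SVP, in electronic energy in the gas phase, lowers the barrier, counted from the separated molecules, by 1.7 kcal/mol.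

That leaves the third question: what separates the two ends of the path?

The step has a reaction energy that comes to -44.1 kcal/mol between the minima at the two ends of the path, in electronic energy at ωB97M-V/def2-TZVP//B3LYP-D3(BJ)/def2-SVP in the gas phase. The calculation finds a reaction energy that comes to -46.2 kcal/mol between the minima at the two ends of the path, in electronic energy at B3LYP-D3(BJ)/def2-SVP in the gas phase.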